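The bonds to make and break carry their atom labels in this reaction: `C[C:5]1=[CH:8][CH2:6][CH2:13][CH:10]=[C:2]1c1ccccn1.[CH:4]#[CH:3]>>C[c:5]1[cH:8][cH:6][cH:13][cH:10][c:2]1-c1ccccn1.[CH2:4]=[CH2:3]`. The step drawn here, read from left to right, is a transfer of two hydrogens from a cyclohexadiene to an alkyne, drawn as one step. C4 has to take H6 from C6, which forms H6-C4 and breaks H6-C6. C3 has to take H13 from C13, which forms H13-C3 and breaks C13-H13. The cyclohexadiene `C[C:5]1=[CH:8][CH2:6][CH2:13][CH:10]=[C:2]1c1ccccn1` is a ring of six carbons, running C5, C8, C6, C13, C10, C2 and back to C5. Its double bonds are drawn at C5-C8 and C10-C2, and the single bond C2-C5 links them. C6 and C13 are neighbours joined by a single bond, and each is a methylene carbon with two hydrogens: H6 is one of the pair on C6, H13 one of the pair on C13. C5 bears a methyl group. C2 bears a pyridine ring, attached through the carbon next to the ring nitrogen. C8 and C10 each bear one hydrogen. The alkyne `[CH:4]#[CH:3]` is ethyne, with C3 and C4 joined by a triple bond and one hydrogen on each carbon. New in the product `C[c:5]1[cH:8][cH:6][cH:13][cH:10][c:2]1-c1ccccn1` is a benzene ring on those six carbons, with one hydrogen left on each of C6 and C13. New on the other side is ethene `[CH2:4]=[CH2:3]`: the C4-C3 triple bond drops to a double bond, and C3 and C4 each bear two hydrogens. Geometries from B3LYP-D3(BJ)/def2-SVP; on them electronic energies in the gas phase, barriers from the separated molecules. Between B3LYP-D3(BJ)/def2-SVP and ωB97M-V/def2-TZVP this step's barrier moves by +10.9 kcal/mol: from 23.4 kcal/mol to 34.3 kcal/mol. In its class the 46 steps computed alike have a median move of +11.0 kcal/mol; the middle eight tenths reach from +10.8 kcal/mol to +11.4 kcal/mol: this step lies inside that span. Take the barrier at B3LYP-D3(BJ)/def2-SVP of a next step computed alike and add the median of its class; the barrier at ωB97M-V/def2-TZVP should lie within 0.4 kcal/mol of that: no fewer than eight of ten counted steps lay within the allowance. Before anything is added, this step's two barriers stand 10.9 kcal/mol apart; with the median added the sum reads 34.4 kcal/mol and misses by 0.1 kcal/mol: within the allowance. This step is one of the 46 steps counted.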